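`[O:1]=[C:5]1[CH:3]=[CH:7][CH2:8][NH:9]1`

Five atoms make up the ring whose bonds all change in this step: C5, C3, C7, C8 and N9, the ring atoms of the lactam `[O:1]=[C:5]1[CH:3]=[CH:7][CH2:8][NH:9]1`. O1 hangs on C5 from outside. Written out, the step is `[O:1]=[C:5]1[CH:3]=[CH:7][CH2:8][NH:9]1>>[CH:3]#[CH:7].[NH:9]=[CH2:8].[O+:1]#[C-:5]`. The ring comes apart into three small molecules. C5-C3 breaks, C8-C7 breaks, and C5-N9 breaks. What stays joined are three pairs of atoms. O1 and C5 leave as carbon monoxide, `[C-]#[O+]`, where O1-C5 rises from a double to a triple bond. C3 and C7 leave as acetylene, `C#C`, where the double bond of the starting ring is drawn as a triple bond. C8 and N9 leave as the imine `[CH2:8]=[NH:9]`, where C8-N9 rises to a double bond. At the saddle point the reacting atoms form a ring of five atoms.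

The saddle point and the minima on both sides of it were optimised at B3LYP-D3(BJ)/def2-SVP in the gas phase; the other levels are single points on those geometries.

Three ring bonds are given up and three multiple bonds are drawn in return. How high is the climb to the saddle point? What does the splitting cost from one end of the path to the other? And how much does the barrier move when the level is changed?

A word on conventions comes before the energies: unless something else is named, an energy here is an electronic energy at B3LYP-D3(BJ)/def2-SVP in the gas phase, and a barrier is counted from the minimum at the reactant end of the path.

For the climb, the calculation gives a 113.0 kcal/mol barrier in electronic energy above the minimum at the reactant end of the path at B3LYP-D3(BJ)/def2-SVP in the gas phase. The next functional gives a 109.7 kcal/mol barrier in electronic energy above the minimum at the reactant end of the path at M06-2X/def2-TZVP//B3LYP-D3(BJ)/def2-SVP in the gas phase. The third gives a 111.4 kcal/mol barrier in electronic energy above the minimum at the reactant end of the path at ωB97M-V/def2-TZVP//B3LYP-D3(BJ)/def2-SVP in the gas phase.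

Now the cost of the splitting itself. At the geometry's own level the calculation gives a reaction energy of 86.1 kcal/mol in electronic energy between the minima at the two ends of the path at B3LYP-D3(BJ)/def2-SVP in the gas phase. The second level gives a reaction energy of 76.7 kcal/mol in electronic energy between the minima at the two ends of the path at M06-2X/def2-TZVP//B3LYP-D3(BJ)/def2-SVP in the gas phase. The third gives a reaction energy of 76.3 kcal/mol in electronic energy between the minima at the two ends of the path at ωB97M-V/def2-TZVP//B3LYP-D3(BJ)/def2-SVP in the gas phase.

That leaves the shifts of the barrier against the geometry's own level, in the same order. According to the calculation, going from B3LYP-D3(BJ)/def2-SVP to M06-2X/def2-TZVP//B3LYP-D3(BJ)/def2-SVP, in electronic energy in the gas phase, lowers the barrier, counted from the minimum at the reactant end of the path, by 3.3 kcal/mol. Likewise, going from B3LYP-D3(BJ)/def2-SVP to ωB97M-V/def2-TZVP//B3LYP-D3(BJ)/def2-SVP, in electronic energy in the gas phase, lowers the barrier, counted from the minimum at the reactant end of the path, by 1.6 kcal/mol.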